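Faced with `[CH:4]([CH2:5][O:9]/[C:1](=[CH:6]/Sc1cnnn1-c1ccccc1)c1occc1)=[CH2:7]>>[CH:4](=[CH2:5])[CH2:7][C@H:6](Sc1cnnn1-c1ccccc1)[C:1](=[O:9])c1ccco1`, the forecaster reasoned that the chain from C6 through O9 to C7 would close into a ring at the saddle point. In kind, the step is a Claisen shift of an allyl enol ether. The reactant carries a furan ring on C1, and C1 is joined by a double bond to C6 and by a single bond to O9. C6 bears a sulfur atom, and that sulfur links it to a triazole ring with a phenyl group on nitrogen. O9 is bonded to C5, C5 to C4, and C4 by a double bond to C7. In the product C7 is bonded to C6 and O9 is no longer bonded to C5. C5-O9 breaks and C7-C6 forms. C1-C6 becomes single and O9-C1 becomes double. C7-C4 becomes single and C4-C5 turns into a double bond.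

The forecaster reasoned from the unsubstituted parent for both the barrier and the lengths. It argued that the furyl ring on C1 would act as a conjugating donor. That donor should stabilise polarised character in the transition state and should weaken the carbon-oxygen bond. The sulfur on C6 was thought to be a further help. It should make C6 a softer nucleophilic end and should stabilise partial charge there. The forecaster judged that the electron-poor triazolyl ring would temper the donation somewhat. It concluded that these effects should bring the barrier below that of the parent. The forecaster assumed that the substitution at C1 and C6 would stretch both changing bonds slightly relative to the parent.

Both energies and geometries rest on OrbMol v2, a neural network potential. Gas-phase electronic energy is meant, counted from the minimum at the start of the path, if nothing else is said. The calculation assigns the step a -20.3 kcal/mol reaction energy from the first minimum to the last. The climb to the saddle point comes out as a barrier of 27.7 kcal/mol. The blind guess of 25.0 kcal/mol for the barrier proved 2.7 kcal/mol too low. A single initial conformer stands behind the barrier.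

Now the bonds. Wiberg bond orders are those of GFN2-xTB. The allyl part shows a C4-C5 bond order of 1.39 at the saddle point beside a C7-C4 bond order of 1.53. The enol part shows a C1-C6 bond order of 1.37 and an O9-C1 bond order of 1.38. The breaking bond comes next, with C5-O9 of length 1.43 Å at the start of the path. For the same bond the computed structure has a C5-O9 bond order of 0.43 at the transition state and C5-O9 measuring 1.91 Å at the transition state. The forecast of 2.02 Å for C5-O9 lay 0.11 Å too long. The forming bond shows C7-C6 measuring 1.53 Å at the end of the path. The calculation assigns the same pair of atoms a C7-C6 bond order of 0.34 in the transition state and C7-C6 measuring 2.22 Å in the transition structure. The guess of 2.35 Å for C7-C6 came out 0.13 Å too long. The potential stands in for ωB97M-V in def2-TZVPD. To agree with DFT on similar steps, the energy of the saddle point was lowered by three tenths of a kcal/mol.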